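Start with what the forecaster could see: the structures, the bonds that change, the level, the medium and what was asked. It could see no number of the calculation. Here is the reaction as drawn: `COC(=O)[C:7]1=[CH:4]C[CH:8]=[CH:6]1.FC(F)[CH:3]=[O:5]>>COC(=O)[C:7]1=[CH:6][C@@H:8]2C[C@H:4]1[O:5][C@H:3]2C(F)F`.

As drawn, from left to right, this step is a hetero-Diels-Alder reaction of a diene with a heterodienophile. Partner A is `COC(=O)[C:7]1=[CH:4]C[CH:8]=[CH:6]1`, which bears C4, C6, C7 and C8, and partner B is `[O:5]=[CH:3]C(F)F`, which bears C3 and O5.

Read the labels with me. Partner A is a five-membered ring with the ester group on C7. C7 is double-bonded to C4, and C6 is double-bonded to C8, so C4 and C8 are the ends of the diene. Partner B carries the difluoromethyl group on C3. Which bonds must change? Two bonds form, C8-C3 and C4-O5. C3-O5 drops to a single bond, C6-C7 rises to a double bond, and C8-C6 and C7-C4 drop to single bonds.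

What would the forecaster make of this? The forecaster reasoned that the difluoromethyl group would pull density from the carbonyl and make C3 a good electrophilic site. It reasoned that the ester on C7 would also draw density from the diene, so that the two partners would be poorly matched. The barrier should sit higher than for an electron-rich diene. The forecaster expected C8 to attack C3 first, since C8 would carry the larger frontier coefficient. The forecaster reasoned that C8-C3 would be well developed at the transition state. C4-O5 should stay long, because oxygen would be a poorer acceptor of the forming bond. The forecaster concluded that the transition state would lie about midway along the change and would be central.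

Now to the calculation. Before you read any energy, note the setting, unless another is named: electronic energy, PBE0-D3(BJ)/def2-SVP//B3LYP-D3(BJ)/def2-SVP, the gas phase, with a barrier measured from the separated molecules. How high is the barrier? One set of structures, the saddle point and the minima on both sides as optimised at B3LYP-D3(BJ)/def2-SVP, gives a barrier in electronic energy above the separated molecules in the gas phase of 9.5 kcal/mol at B3LYP-D3(BJ)/def2-SVP, 15.0 kcal/mol at M06-2X/def2-TZVP, 10.7 kcal/mol at PBE0-D3(BJ)/def2-TZVP, 12.3 kcal/mol at ωB97X-D/def2-SVP and 6.5 kcal/mol at PBE0-D3(BJ)/def2-SVP. The blind forecast of 22.0 kcal/mol for the barrier in electronic energy above the separated molecules at PBE0-D3(BJ)/def2-SVP//B3LYP-D3(BJ)/def2-SVP in the gas phase lies 15.5 kcal/mol over the calculated value.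

Does a solvent continuum change that? At B3LYP-D3(BJ)/def2-SVP, in electronic energy, the SMD (solvation model based on density) continuum model of acetonitrile in place of the gas phase moves the barrier, counted from the separated molecules, by 1.0 kcal/mol: the two values count as about the same. And the frontier orbitals? The gap from the HOMO of partner A to the LUMO of partner B at B3LYP-D3(BJ)/def2-SVP, 4.5 eV, is smaller than the gap from the HOMO of partner B to the LUMO of partner A at B3LYP-D3(BJ)/def2-SVP, 6.4 eV. For the step as a whole, the calculation arrives at a -26.4 kcal/mol reaction energy at PBE0-D3(BJ)/def2-SVP//B3LYP-D3(BJ)/def2-SVP in the gas phase, in electronic energy, between the separate, relaxed molecules of the two sides.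

What does the path look like? The path has a single stage. The reacting atoms form a ring of six atoms on this exo path.

Take the carbon-carbon bond. The optimised structure has C8-C3 at 1.98 Å at the transition state. The forecast of 2.05 Å for C8-C3 is 0.07 Å longer than the calculated value and counts as a hit. For comparison, you have C8-C3 at 1.57 Å at the product end of the path.

Turn to the carbon-oxygen bond that must form, where the calculation places C4-O5 at 2.11 Å at the transition state. The forecast of 2.45 Å for C4-O5 is 0.34 Å longer than the calculated value. Set beside it C4-O5 at 1.46 Å at the product end of the path.

One convention for the rest of the story: bond orders are Wiberg bond orders in the IAO basis and charges are IAO charges, at B3LYP-D3(BJ)/def2-SVP. Around the ring you find a C6-C7 bond order of 1.40 at the transition state, a C8-C6 bond order of 1.34 and a C7-C4 bond order of 1.38. The carbonyl shows a C3-O5 bond order of 1.42.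

What about the charges? Oxygen starts with a charge of -0.35 e on O5 at the reactant end of the path and stands with a charge of -0.47 e on O5 at the transition state. Its partner across the new bond has a charge of -0.09 e on C4 at the reactant end of the path and then a charge of 0.02 e on C4 at the transition state.

Where do the forming bonds stand? The bond order of C4-O5 at the transition state, 0.31, is smaller than that of C8-C3, 0.49. C8-C3 has covered 51% of the way to its product bond order at the transition state, and C4-O5 has covered 34% of the way to its product bond order. The two forming bonds have made 43% of their change in bond order on average, and the calculation also gives a synchronicity of 0.81 at the transition state.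

So what kind of transition state is this? The blind forecast that the transition state would be central holds: this is a central transition state. On the same geometries the more reliable ωB97M-V/def2-TZVP gives this step a barrier of 14.4 kcal/mol and a reaction energy of -18.6 kcal/mol.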